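What the forecaster had in front of it was a drawing of the two molecules, the bonds that change, the level, the medium and the question asked. The numbers of the calculation stayed hidden from it. The step as drawn is `c1ccc([C:1]#[N+:7][CH2-:5])cc1.C1CC1[C:4]#[CH:9]>>c1ccc([C:1]2=[N:7][CH2:5][CH:9]=[C:4]2C2CC2)cc1`. As drawn, from left to right, this step is a 1,3-dipolar cycloaddition of a nitrile ylide to an alkyne. Partner A is `[CH2-:5][N+:7]#[C:1]c1ccccc1`, which bears C1, C5 and N7, and partner B is `[CH:9]#[C:4]C1CC1`, which bears C4 and C9.

Start with the drawing. In partner A the phenyl ring hangs on C1, N7 sits between C1 and C5 with a formal positive charge, and C5 is the methylene end with a formal negative charge. In partner B the cyclopropyl ring hangs on C4, and C9 is the terminal carbon with its one hydrogen. The new bonds are C1-C4 and C5-C9, so the two ends of partner A reach across to the two carbons of the triple bond. The product holds a five-membered ring with one nitrogen in it. C4-C9 and C1-N7 end up drawn as double bonds inside that ring.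

The forecaster reasoned that the high-lying occupied orbital of partner A would control the reaction, with electrons flowing into the alkyne. It thought the phenyl ring would temper this somewhat. It assumed the cyclopropyl group would do nothing to activate the triple bond. By that reasoning the barrier should be low but should still be there. The forecaster argued that C5 would be the nucleophilic end of partner A (probably a mistake, as in such a nitrile ylide that end is usually the nitrile carbon, C1) and that C9 would be the open end of the alkyne. It expected C5-C9 to be the shorter of the two contacts at the saddle point. It expected the contact between the phenyl-bearing C1 and the cyclopropyl-bearing C4 to be the longer one because, on its premise about C5, that bond would lag electronically. The forecaster concluded that the transition state would be early because the barrier should be low and the reaction strongly exothermic. It pictured both forming bonds still long and the alkyne only slightly bent at that point.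

Now the calculation, beginning with the two contacts. The optimised structure has a C1-C4 distance of 2.47 Å at the transition state. The forecast of 2.55 Å for C1-C4 proved 0.08 Å too long, which counts as a hit. On the other side of the ring, the same structure has a C5-C9 distance of 2.47 Å. The forecast of 2.25 Å for C5-C9 proved 0.22 Å too short. The finished ring has a C1-C4 distance of 1.50 Å at the product end of the path and a C5-C9 distance of 1.50 Å.

Distances are one measure of progress, and bond orders are another. Here by bond order is meant the Wiberg bond order in the IAO basis, by charge the IAO charge, at B3LYP-D3(BJ)/def2-SVP. The saddle point shows a C1-C4 bond order of 0.19 at the transition state and a C5-C9 bond order of 0.21. The neighbouring bonds of the two partners stand at a C4-C9 bond order of 2.62 and a C5-N7 bond order of 1.47. In terms of progress, C1-C4 has covered 18% of the way to its product bond order, and C5-C9 has covered 21% of the way to its product bond order. The two forming bonds have made 19% of their change in bond order on average. As to the look of the saddle point, the blind forecast that the transition state would be early holds: the saddle point is early. The path runs in one stage. Charge moves between the molecules on the way up: partner A has given up 0.10 e of charge at the transition state, and partner B has taken up 0.10 e of charge at the transition state.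

Then come the energies, and unless something else is named, barriers are counted from the separated molecules and given in enthalpy, in the gas phase, at ωB97M-V/def2-TZVP//B3LYP-D3(BJ)/def2-SVP. Partner A has the HOMO of partner A at -5.4 eV at B3LYP-D3(BJ)/def2-SVP and the LUMO of partner A at -1.6 eV at B3LYP-D3(BJ)/def2-SVP. Partner B has the HOMO of partner B at -6.8 eV at B3LYP-D3(BJ)/def2-SVP and the LUMO of partner B at 0.9 eV at B3LYP-D3(BJ)/def2-SVP. The gap from the HOMO of partner A to the LUMO of partner B at B3LYP-D3(BJ)/def2-SVP, 6.3 eV, is larger than the gap from the HOMO of partner B to the LUMO of partner A at B3LYP-D3(BJ)/def2-SVP, 5.3 eV.

What does it cost to bring the two molecules into the shape they have at the saddle point? The electronic distortion energy of partner B at B3LYP-D3(BJ)/def2-SVP in the gas phase, 6.8 kcal/mol, is smaller than that of partner A, 10.4 kcal/mol. The 10.4 kcal/mol of electronic energy to distort partner A, the 6.8 kcal/mol of electronic energy to distort partner B and the electronic interaction energy of -11.3 kcal/mol between them add up to the barrier of 5.9 kcal/mol in electronic energy above the separated molecules at B3LYP-D3(BJ)/def2-SVP in the gas phase. A solvent model can be laid over the same structures, and going from the gas phase to the SMD (solvation model based on density) continuum model of toluene at B3LYP-D3(BJ)/def2-SVP, in electronic energy, raises the barrier, counted from the separated molecules, by 1.8 kcal/mol. With acetonitrile as the medium, going from the gas phase to the SMD (solvation model based on density) continuum model of acetonitrile at B3LYP-D3(BJ)/def2-SVP, in electronic energy, raises the barrier, counted from the separated molecules, by 2.2 kcal/mol. For the step as a whole, the calculation has a reaction energy of -90.7 kcal/mol at ωB97M-V/def2-TZVP//B3LYP-D3(BJ)/def2-SVP in the gas phase, in enthalpy, between the separate, relaxed molecules of the two sides.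

That leaves the barrier itself: keeping the structures of the saddle point and of the minima on both sides as B3LYP-D3(BJ)/def2-SVP gave them, the barrier in enthalpy above the separated molecules in the gas phase is 6.4 kcal/mol at B3LYP-D3(BJ)/def2-SVP, 4.9 kcal/mol at B3LYP-D3(BJ)/6-31G(d), 7.5 kcal/mol at M06-2X/6-31G(d), 9.4 kcal/mol at ωB97X-D/6-311+G(d,p) and 9.1 kcal/mol at ωB97M-V/def2-TZVP. The blind forecast of 10.0 kcal/mol for the barrier in enthalpy above the separated molecules at ωB97M-V/def2-TZVP//B3LYP-D3(BJ)/def2-SVP in the gas phase proved 0.9 kcal/mol too high, which counts as a hit.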